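The forecaster could see the two sides of the step and the bonds that change. It could see no number of the calculation. The step is drawn as `CC(C)[CH2:5][c:3]1[n:8][o:9][c:6](=O)[o:4]1>>CC(C)[CH2:5][N:8]=[C:3]=[O:4].O=[C:6]=[O:9]`.

The step drawn here, read from left to right, is a loss of carbon dioxide from a dioxazolone to an isocyanate (the Lossen type).

The ring of the reactant holds five atoms: C3, N8, O9, C6 and O4. The methylene carbon C5 stands on C3, and C6 carries a carbonyl oxygen outside the ring. In the drawing C5-N8 forms, while C5-C3, N8-O9 and C6-O4 break. N8, C3 and O4 stay linked in the isocyanate, and C6 leaves with O9 and its carbonyl oxygen as carbon dioxide.

Which bond should give way most readily? The forecaster judged N8-O9 the weakest link of the ring. It reasoned that a single bond between two electronegative atoms should go at the front of the motion. It expected C6-O4 to break later, with O9 relaxing toward linear carbon dioxide. The transition state should then show N8-O9 strongly stretched and C6-O4 only moderately elongated.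

How much should the step cost? The forecaster thought that four bonds changing in a single step would be a lot to ask. It also expected two very stable products and a weak-bonded ring to supply a large driving force. The forecaster concluded that the two should meet in one definite barrier height.

What should the transition state look like? The forecaster pictured one ring bond advanced, the other less so and the migration in mid-course. It concluded that the transition state should be central.

How high is the climb? Barriers are counted from the minimum at the reactant end of the path; unless something else is named they are given in free energy (low modes after Grimme, 1 M), in the gas phase, at ωB97M-V/def2-TZVP//B3LYP-D3(BJ)/def2-SVP. For this step the calculation arrives at a barrier in free energy (low modes after Grimme, 1 M) above the minimum at the reactant end of the path at ωB97M-V/def2-TZVP//B3LYP-D3(BJ)/def2-SVP in the gas phase that comes to 38.2 kcal/mol. The blind forecast of 29.0 kcal/mol for the barrier in free energy (low modes after Grimme, 1 M) above the minimum at the reactant end of the path at ωB97M-V/def2-TZVP//B3LYP-D3(BJ)/def2-SVP in the gas phase was 9.2 kcal/mol too low. Past the saddle point comes a reaction energy in free energy (low modes after Grimme, 1 M) between the minima at the two ends of the path at ωB97M-V/def2-TZVP//B3LYP-D3(BJ)/def2-SVP in the gas phase that comes to -43.7 kcal/mol.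

Which motion carries the molecule over the saddle point? The optimised structure has a single imaginary frequency of 401i cm-1. Of the stretching of the four forming and breaking bonds in the imaginary mode, N8-O9 makes up 46%, and of the stretching of the four forming and breaking bonds in the imaginary mode, C6-O4 makes up 36%. Of the stretching of the four forming and breaking bonds in the imaginary mode, C5-N8 makes up 15%, and of the stretching of the four forming and breaking bonds in the imaginary mode, C5-C3 makes up 3%.

What do the ring bonds look like at the top? Take N8-O9: the path runs from an N8-O9 distance of 1.41 Å at the reactant end of the path to an N8-O9 distance of 1.94 Å at the transition state. The forecast of 1.95 Å for N8-O9 was 0.01 Å too long, which counts as a hit.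

The ring bond C6-O4 spans a C6-O4 distance of 1.39 Å at the reactant end of the path and a C6-O4 distance of 2.19 Å at the transition state. For this bond, the forecast of 1.75 Å for C6-O4 was 0.44 Å too short.

And the migrating carbon? C5 starts out with a C5-C3 distance of 1.48 Å at the reactant end of the path. Next it shows a C5-C3 distance of 1.57 Å at the transition state and a C5-N8 distance of 2.19 Å, and the new bond ends at a C5-N8 distance of 1.43 Å at the product end of the path.

How far has each bond come? By bond order is meant the Wiberg bond order in the IAO basis, by charge the IAO charge, at B3LYP-D3(BJ)/def2-SVP. The two ring bonds that open show a bond order of 0.34 for N8-O9 at the transition state and a bond order of 0.17 for C6-O4. Around the migrating carbon the calculation has a bond order of 0.82 for C5-C3 and a bond order of 0.15 for C5-N8. Beside these stand a bond order of 1.52 for C3-O4 and a bond order of 1.70 for O9-C6.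

Among the charges, the path sets O4 with a charge of -0.30 e at the reactant end of the path beside O4 with a charge of -0.48 e at the transition state. It also sets O9 with a charge of -0.22 e at the reactant end of the path beside O9 with a charge of -0.30 e at the transition state.

Measured as progress, N8-O9 has covered 66% of the way to its product bond order, and C6-O4 has covered 83% of the way to its product bond order. The forecaster's guess that C6-O4 would break later than N8-O9 does not hold. On the migrating carbon, C5-N8 has covered 14% of the way to its product bond order, and C5-C3 has covered 20% of the way to its product bond order. The migration is thus less advanced than the forecaster pictured. Along the path the bonds change in one stage. On average the four forming and breaking bonds stand at 46% of their change in bond order at the transition state.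

Where on the path does the saddle point lie? The blind forecast that the transition state would be central holds: the transition state is central.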